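Question: in the step `CO[C:1](C)=[CH2:8].C[C:2](=[O:7])[O:5][OH:6]>>CO[C@@:1]1(C)[CH2:8][O:6]1.C[C:2]([OH:7])=[O:5]`, which bonds change between the named atoms, and what barrier does the calculation assign to it?

C1 carries a methoxy group and a methyl group beside its double bond to C8, and C8 is a methylene end with two hydrogens. In the other molecule, C2 carries a methyl group, a double bond to O7 and a single bond to O5; O5 is joined to O6, and O6 bears H6. As drawn, from left to right, this step is an epoxidation of an alkene by a peracid (the Prilezhaev reaction).

The alkene is an enol ether, with the oxygen of the methoxy group bonded directly to C1. The peracid is peracetic acid, and O6 is the end oxygen of its peroxy chain.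

O6 is the atom transferred to the alkene. C8-O6 forms and C1-O6 forms, while C8-C1 drops to a single bond. On the peracid, O6-O5 breaks and O6-H6 breaks. H6 passes to O7, where H6-O7 forms. C2-O7 drops to a single bond, and O5-C2 rises to a double bond. The methoxy group and the two methyl groups keep all their bonds.

New in the epoxide is a three-membered ring of C1, C8 and O6. C1 now bears four different substituents, and the drawing gives one of its two mirror forms. New in the acetic acid is the hydroxyl group at O7, with O5 as its carbonyl oxygen.

Gas phase, electronic energies, barriers from the separated molecules; the geometries come from B3LYP-D3(BJ)/def2-SVP. Between B3LYP-D3(BJ)/def2-SVP and B3LYP-D3(BJ)/def2-TZVP this step's barrier moves by +1.6 kcal/mol: from 7.4 kcal/mol to 9.0 kcal/mol. That move has a median of +1.9 kcal/mol in its class (176 steps computed alike) and runs from +0.8 kcal/mol to +3.0 kcal/mol in eight of ten: this step lies inside that span. In eight of ten or more of these steps the class's median, added to the barrier at B3LYP-D3(BJ)/def2-SVP, gave the barrier at B3LYP-D3(BJ)/def2-TZVP to within 1.1 kcal/mol: on a next step of the class computed alike allow for that much. This step's own sum, 9.3 kcal/mol, misses its barrier at B3LYP-D3(BJ)/def2-TZVP by 0.3 kcal/mol: within the allowance; with nothing added the two barriers lie 1.6 kcal/mol apart; this step is one of the 176 steps counted.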